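Reading `Cl[C:6]#[N+:4][O-:5].CC[CH:9]=[S:8]>>CC[C@H:9]1[O:5][N:4]=[C:6](Cl)[S:8]1`, the bonds to be made are C6-S8 and O5-C9, while C6-N4 drops to a double bond and S8-C9 drops to a single bond. As drawn, from left to right, this step is a 1,3-dipolar cycloaddition of a nitrile oxide to a thiocarbonyl group. On the left, `[O-:5][N+:4]#[C:6]Cl` has a chlorine and a triple bond to N4 on C6, and N4, formally positive, carries O5, formally negative. Its partner `CC[CH:9]=[S:8]` is a thioaldehyde: S8 is double-bonded to C9, which carries one hydrogen and an ethyl group. On the right stands one molecule, `CC[C@H:9]1[O:5][N:4]=[C:6](Cl)[S:8]1`, a five-membered ring of C9, O5, N4, C6 and S8 with no formal charges. In this ring, C6 carries the chlorine and is double-bonded to N4. C9 is bonded to both O5 and S8, and it is a stereocentre, drawn with one configuration. The energies are electronic, in the gas phase; both levels are run on one set of geometries, from B3LYP-D3(BJ)/def2-SVP; each reaction energy is taken between the separate, relaxed molecules of the two sides. This step's reaction energy reads -51.0 kcal/mol at B3LYP-D3(BJ)/def2-SVP and -58.5 kcal/mol at ωB97M-V/def2-TZVP, a shift of -7.5 kcal/mol. Within the class, over 71 counted steps, shifts run from -9.4 kcal/mol to -6.5 kcal/mol in eight cases of ten, with a median of -7.5 kcal/mol; this step is among those counted and lies inside that span. With a further step of this class in hand, take 7.5 kcal/mol off its reaction energy at B3LYP-D3(BJ)/def2-SVP to estimate the one at ωB97M-V/def2-TZVP, with a margin of 1.9 kcal/mol, as far as that span reaches from the median; that margin is on the change of level alone. Worked on this step, -51.0 kcal/mol less 7.5 kcal/mol makes -58.5 kcal/mol: the value at ωB97M-V/def2-TZVP, to the tenth.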